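The ring of atoms in which the bonds change has five members, three of them from one molecule and two from the other, in the step `C1CC1[N+:1](=[CH2:8])[O-:7].CN(C)[C:5]#[N:9]>>CN(C)[C:5]1=[N:9][CH2:8][N:1](C2CC2)[O:7]1`. As drawn, from left to right, this step is a 1,3-dipolar cycloaddition of a nitrone to a cyano group.

The nitrone `C1CC1[N+:1](=[CH2:8])[O-:7]` brings C8, N1 and O7 to that ring. As drawn, N1 bears a formal positive charge and O7 a formal negative charge, and C8 is a methylene end, doubly bonded to N1. The cyano compound `CN(C)[C:5]#[N:9]` brings C5 and N9, joined by a triple bond. On the product side stands one neutral molecule, `CN(C)[C:5]1=[N:9][CH2:8][N:1](C2CC2)[O:7]1`, a five-membered ring holding one oxygen, two nitrogens and two carbons.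

Two bonds form. C8-N9 joins the methylene carbon of the nitrone to the cyano nitrogen, and O7-C5 joins the nitrone oxygen to the cyano carbon. C8-N1 drops to a single bond, and N9-C5 drops to a double bond. The formal charges drawn on N1 and O7 are absent from the product.

Beyond the groups that name the class, each partner carries one substituent at a reacting atom. N1 bears a cyclopropyl group, a three-membered carbon ring. C5 bears a dimethylamino group, whose nitrogen holds two methyl groups. C8 bears two hydrogens.

The class is one in which two molecules become one; geometries, harmonic frequencies and energies are all computed at B3LYP-D3(BJ)/def2-SVP in the gas phase; both reaction energies are taken between the separate, relaxed molecules of the two sides, the reactant side's energy being taken off the product side's; each species counts as an ideal gas at 1 atm, 298.15 K; what is called the entropy term is minus the temperature times the change of entropy: plus where entropy is lost, minus where it is gained. This step's reaction energy is -35.8 kcal/mol in electronic energy and -19.1 kcal/mol in free energy: a correction of +16.7 kcal/mol. By itself the entropy term is +13.8 kcal/mol: of two molecules' translation and rotation only one molecule's is left in the product; the remaining +2.9 kcal/mol of the correction comes from zero-point energy and thermal enthalpy. Over all 30,148 computed steps in which two molecules become one, whatever their class, none larger than 28 non-hydrogen atoms, the corrections have +18.1 kcal/mol as their median, and four in five of them lie from +16.0 kcal/mol to +19.8 kcal/mol; for a step whose class is not counted, that gives the rule by the count of molecules: electronic reaction energy plus 18.1 kcal/mol, margin 2.1 kcal/mol. That count is mostly of cycloadditions, though, and a whole class of any kind can lie outside its margin, often at about 15 kcal/mol. Among 69 counted steps of this class the median correction is +16.5 kcal/mol; +15.8 kcal/mol to +17.2 kcal/mol holds four in five; the step told here stands inside that range. The class's rule gives a further step's reaction energy in free energy as its electronic reaction energy plus 16.5 kcal/mol, and its margin is 0.7 kcal/mol (how far that range reaches from its median: at least four in five of the counted steps stay within that margin); both margins are on the correction between the two kinds of energy, neither on the level's own error. Worked on this step, the rule by the count of molecules gives -17.7 kcal/mol; the calculation has -19.1 kcal/mol; the two lie 1.4 kcal/mol apart, inside the count's margin of 2.1 kcal/mol. By the class's median, -35.8 kcal/mol plus 16.5 kcal/mol, the estimate for this step is -19.3 kcal/mol: a gap of 0.2 kcal/mol to the computed -19.1 kcal/mol, inside the class's margin of 0.7 kcal/mol; here the class's rule comes nearer.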